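Read the groups around the sulfur off the drawing: `CCC[C:10]1=[CH:9][CH2:4][S:2](=O)(=O)[CH2:3][CH:6]=[C:1]1C>>CCC/[C:10]([CH:9]=[CH2:4])=[C:1](\C)[CH:6]=[CH2:3].O=[S:2]=O`.

The step drawn here, read from left to right, is a cheletropic loss of sulfur dioxide from a 2,7-dihydrothiepine 1,1-dioxide to a hexa-1,3,5-triene whose middle double bond is cis along the chain. In the triene that forms, the chain runs cis through the middle double bond, so the two other groups on that bond, one of them a methyl group, stand cis to each other; whether the bond is labelled E or Z depends only on the priority ranks of its groups.

The reactant is a ring of seven atoms with one sulfur atom in it. S2 carries two oxygen atoms and is joined to two methylene carbons, C3 and C4. C4 is bonded to C9, a ring carbon with one hydrogen, and C9 is double-bonded to C10, which bears the propyl group. On the other side of the sulfur, C3 is bonded to C6, also a ring carbon with one hydrogen, and C6 is double-bonded to C1, which bears the methyl group. A single bond joins C1 to C10. The step breaks two bonds, C4-S2 and C3-S2, and S2 with its two oxygen atoms becomes sulfur dioxide. C4-C9 rises to a double bond, C10-C1 rises to a double bond, and C6-C3 rises to a double bond. C9-C10 drops to a single bond, and C1-C6 drops to a single bond. In the open chain that results, C3 and C4 are terminal methylene carbons, each bearing a double bond in place of its bond to sulfur.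

In this class one molecule passes through the saddle point; its barriers here are measured from the reactant at its lowest located minimum, at B3LYP-D3(BJ)/def2-SVP, on that level's own geometries and harmonic frequencies, the gas ideal at 1 atm, 298.15 K. A Gibbs free energy of activation adds to the electronic barrier the changes in zero-point energy, thermal enthalpy and, times minus the temperature, entropy. The electronic barrier of this step, 24.1 kcal/mol, becomes 19.2 kcal/mol in free energy: the correction amounts to -4.9 kcal/mol. 109 steps of the class are counted: their median correction is -4.0 kcal/mol, and four of five run from -4.7 kcal/mol to -3.1 kcal/mol; this step's correction lies under that range. On a further step of the class take 4.0 kcal/mol off the electronic barrier and keep a margin of 0.9 kcal/mol: that held in at least four of five counted steps. Here: 24.1 kcal/mol less 4.0 kcal/mol leaves 20.1 kcal/mol, against 19.2 kcal/mol computed: 0.9 kcal/mol apart, inside the margin; the margin is the longer of that range's two sides from the median, so a step beyond the end nearer the median can still lie inside it. B3LYP-D3(BJ)/def2-SVP puts this step's electronic barrier too low: on the same geometries ωB97M-V/def2-TZVP gives 40.8 kcal/mol.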